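Which groups sit on the reacting atoms as drawn? The reaction is `Cl[C:1][CH2:9]Cc1ccccc1>>Cl/[CH:1]=[CH:9]\Cc1ccccc1`. On C1 stand a chlorine and the neighbouring carbon C9, and C1 bears no hydrogen. On C9 stand H9, a second hydrogen and a benzyl group, that is, a methylene carbon that carries a phenyl ring.

As drawn, from left to right, this step is a 1,2-shift of hydrogen in a singlet carbene.

What is the starting molecule? It is a neutral carbene, and its carbene centre is C1. Three carbons form an open chain, running from C1 through C9 to the methylene carbon of the benzyl group, and the phenyl ring is attached to that methylene carbon. The phenyl ring has six carbons, and none of its bonds changes.

Which bonds change, and between which atoms? H9 is the one atom that changes partner. H9-C9 breaks. H9-C1 forms. C9-C1 rises to a double bond. The bond from C1 to the chlorine stands on both sides of the arrow, and so does the bond from C9 to the benzyl group; the second hydrogen also stays on C9.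

What is new in the product? It is a neutral alkene with a double bond between C1 and C9. C1 now bears the chlorine and the former H9; C9 bears its second hydrogen and the benzyl group. As drawn, the chlorine and the benzyl group stand on the same side of the double bond.

Counted from the reactant at its lowest located minimum; in this class one molecule passes through the saddle point; all at B3LYP-D3(BJ)/def2-SVP in the gas phase, the geometries and harmonic frequencies too. The energy that vibrations keep at absolute zero, the zero-point energy, differs between starting point and saddle point: that difference is added. The barrier goes from 8.6 kcal/mol in electronic energy to 7.0 kcal/mol with zero-point energy: by -1.6 kcal/mol. Over 117 counted reactions of the class: a median of -2.0 kcal/mol, -2.6 kcal/mol to -1.6 kcal/mol for four in five. Among these reactions a correction of -2.0 kcal/mol brought the electronic barrier to the one with zero-point energy, within a margin of 0.6 kcal/mol, in at least four cases in five. 8.6 kcal/mol less 2.0 kcal/mol leaves 6.6 kcal/mol; computed: 7.0 kcal/mol; the gap, 0.4 kcal/mol, lies inside the margin.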